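Read by atom label, `O=S(=O)(c1ccccc1)[N:2]=[N+:6]=[N-:1].C[C:7]([N+](=O)[O-])=[CH2:3]>>C[C@:7]1([N+](=O)[O-])[N:2](S(=O)(=O)c2ccccc2)[N:6]=[N:1][CH2:3]1` asks for N2-C7 and N1-C3 to be made, and for no bond to be broken outright. The step drawn here, read from left to right, is a 1,3-dipolar cycloaddition of an azide to an alkene. The azide on the left is benzenesulfonyl azide: a phenyl ring bonded to a sulfur that carries two oxo oxygens, and, on that same sulfur, a chain of three nitrogens. N2 is the nitrogen bonded to sulfur, N6 is the middle one and N1 is the free end. The drawing puts a positive formal charge on N6 and a negative one on N1. The alkene beside it is a propene with a nitro group on its middle carbon. Its double bond runs between C7 and C3: C3 is a methylene end, and C7 carries the methyl group and the nitro group, the latter bonded through its nitrogen. On the right stands a single molecule, built on a five-membered ring of three nitrogens and two carbons. The ring runs C7, N2, N6, N1, C3 and closes back on C7. In it, C7-C3 drops to a single bond and N2-N6 drops to a single bond, while the one double bond of the ring lies between N6 and N1, both drawn neutral. N2 is bonded to sulfur, N6 and C7, which gives it three single bonds. C7 bears four different groups, the methyl group, the nitro group, N2 and C3, and is drawn as a stereocentre of one configuration. C3 is a ring methylene between C7 and N1. Both levels are run on one set of geometries, from B3LYP-D3(BJ)/def2-SVP; the energies are electronic, in the gas phase; a reaction energy is the difference between the separate, relaxed molecules of the two sides. From B3LYP-D3(BJ)/def2-SVP to B3LYP-D3(BJ)/def2-TZVP this step's reaction energy goes from -28.0 kcal/mol to -19.0 kcal/mol: a shift of +9.0 kcal/mol. Over 636 counted steps of this class, the same change of level shifts the reaction energy by +6.8 kcal/mol in the median, by +6.1 kcal/mol to +8.1 kcal/mol in eight of ten; among those counted, this step lies over that span. With a further step of this class in hand, the estimate of the reaction energy at B3LYP-D3(BJ)/def2-TZVP is the value at B3LYP-D3(BJ)/def2-SVP plus 6.8 kcal/mol, usually to within 1.3 kcal/mol, as far as that span reaches from the median; the margin is on the shift between the two levels alone, not on how accurate either level is. On this step: -28.0 kcal/mol plus 6.8 kcal/mol gives -21.2 kcal/mol, against -19.0 kcal/mol at B3LYP-D3(BJ)/def2-TZVP, a gap of 2.2 kcal/mol, outside the margin.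

How often such an estimate holds was counted on some computed cases of the class; for further cases it may hold less often.

This step's reaction energy is better taken from ωB97M-V/def2-TZVP, which on the same geometries gives -29.4 kcal/mol.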